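`C=C/[CH:3]=[CH:7]\[CH:8]=[CH:2]/[CH2:9]C(F)(F)F>>C=C[CH2:3]/[CH:7]=[CH:8]\[CH:2]=[CH:9]\C(F)(F)F`

`C=C/[CH:3]=[CH:7]\[CH:8]=[CH:2]/[CH2:9]c1ccoc1>>C=C[CH2:3]/[CH:7]=[CH:8]\[CH:2]=[CH:9]\c1ccoc1`

Read from left to right, both reactions drawn here are of one class: each is a [1,5]-sigmatropic hydrogen shift.

The single change between the two structures is the group on C9: the trifluoromethyl member carries a trifluoromethyl group there, and the 3-furyl member carries a 3-furyl group. The trifluoromethyl group is one carbon bearing three fluorines. The 3-furyl group is a five-membered ring of four carbons and one oxygen, bonded to the chain through a ring carbon that has no bond to the oxygen. Each reactant is an open-chain conjugated triene: a vinyl group stands on C3, double bonds join C3 to C7 and C8 to C2, and single bonds join C7 to C8 and C2 to C9. C9 is a methylene carbon that holds H9. In both reactions the H9-C9 bond breaks and the H9-C3 bond forms. In the same step, C9-C2 rises to a double bond, C8-C7 rises to a double bond, C2-C8 drops to a single bond and C7-C3 drops to a single bond. The changed group is bonded directly to C9, an atom that loses its bond to H9. Each product is a conjugated diene with double bonds at C8-C7 and C9-C2, the changed group on its end carbon C9, and a methylene carbon C3 linking the diene to the vinyl group.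

A barrier means, for both members, the height above the reactant at its lowest located minimum; at 1.0 kcal/mol or less a gap counts as too close to call; the numbers compared are electronic energies at B3LYP-D3(BJ)/def2-SVP; the energies in both media rest on the geometries optimised in the gas phase.

In the gas phase, the trifluoromethyl member has a barrier of 40.3 kcal/mol and the 3-furyl member one of 36.4 kcal/mol, a gap of 3.9 kcal/mol with the 3-furyl member as the lower.

The trifluoromethyl member comes to a barrier of 41.0 kcal/mol in a conductor-like polarizable continuum model of toluene, the 3-furyl member to one of 36.9 kcal/mol: the 3-furyl member has the lower barrier, by 4.1 kcal/mol.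

The change from the gas phase to the conductor-like model of toluene moves the trifluoromethyl member's barrier by +0.7 kcal/mol and the 3-furyl member's by +0.5 kcal/mol: the gap (the 3-furyl member's barrier less the trifluoromethyl member's) goes from -3.9 kcal/mol to -4.1 kcal/mol and so moves by 0.2 kcal/mol.

For the 243 pairs counted in this class, which 139 reactions make up, a single barrier moves by a median of 0.3 kcal/mol, the gap of a pair by a median of 0.1 kcal/mol, signs left aside; eight of ten gaps stay within 0.2 kcal/mol; the order that is called in the gas phase, in 113 pairs, stands in the conductor-like model of toluene in 109, is turned round in none and is too close to call in 4; the class's count takes in this pair too.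

With a further pair of the class in view, the estimate of the gap in the conductor-like model of toluene is the gap in the gas phase, to within 0.2 kcal/mol in eight cases of ten; a single barrier is another matter: its median move, 0.3 kcal/mol, is at least twice the gap's, 0.1 kcal/mol; what is counted is what the change of medium does to a pair's gap, not the error of the continuum model.

The gap of this pair moves by 0.2 kcal/mol, which lies within the 0.2 kcal/mol that covers eight cases of ten; the 3-furyl member has the lower barrier in the gas phase and in the conductor-like model of toluene alike: the order holds.

How often such an estimate holds was counted on some computed cases of the class; for further cases it may hold less often.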